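The forecaster thought first of a bond thrown across the five-membered ring. The starting material is `O[c:2]1[cH:4][cH:7][n:3][nH]1`, a flat ring of three carbons and two nitrogens with a hydroxy group on C2. In the product `O[C@@:2]12[CH:4]=[CH:7][N:3]1N2` the new bond C2-N3 forms, so C2, N3 and the nitrogen that carries hydrogen make up a three-membered ring. That ring shares the C2-N3 edge with a four-membered ring made of C2, N3, C7 and C4. As drawn, C2-C4 and C7-N3 drop to single bonds, and C4-C7 rises to a double bond. No atom leaves and none arrives; the labelled reaction is `O[c:2]1[nH][n:3][cH:7][cH:4]1>>O[C@:2]12N[N:3]1[CH:7]=[CH:4]2`.

The forecaster reasoned that closing this bond would destroy the delocalized electron system of the ring and leave C2 tetrahedral. It reasoned that the two small fused rings of the product would cost energy on top of that. In the forecaster's view the hydroxy group could give only weak help. The forecaster argued that the lone pair on N3 would have to attack a carbon with electrons to spare (a mistake, as C2, bonded to both oxygen and nitrogen, is the ring's most electron-poor carbon), so that it expected no electronic push for the closure. From all this the forecaster expected a costly climb toward a product lying high above the starting ring. It reasoned that the saddle point should therefore come late on the path, with the new bond expected to be not much longer than a single bond between carbon and nitrogen in a small ring.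

Now to what the calculation gives for the geometry. The reacting atoms C2 and N3 form a ring of three atoms at the saddle point with a spectator, the nitrogen that carries hydrogen, while the changing bonds make up the larger ring of C2, N3, C7 and C4; the path has a single stage. The calculation finds C2-N3 measuring 1.80 Å at the transition state, on the way to C2-N3 measuring 1.46 Å at the product end of the path. A word on definitions is needed here: the bond orders are of Wiberg's kind, in the IAO basis and the charges are IAO charges, at B3LYP-D3(BJ)/def2-SVP. On that scale the calculation gives C2-N3 with a bond order of 0.50 at the transition state, and C2-N3 has covered 47% of the way to its product bond order. Around the rest of the ring it gives C2-C4 with a bond order of 0.97, C4-C7 with a bond order of 1.69 and C7-N3 with a bond order of 1.17. The charges at the two ends of the new bond are also of interest. The calculation puts 0.27 e on C2 at the reactant end of the path and -0.25 e on N3. At the saddle point it puts 0.46 e on C2 at the transition state and -0.38 e on N3.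

How high is the climb? For the energies, the level is M06-2X/def2-TZVP//B3LYP-D3(BJ)/def2-SVP in the gas phase and the energies are given in electronic energy, unless something else is named; a barrier is counted from the minimum at the reactant end of the path. The calculation gives a barrier of 93.4 kcal/mol in electronic energy above the minimum at the reactant end of the path at M06-2X/def2-TZVP//B3LYP-D3(BJ)/def2-SVP in the gas phase. For the whole step it gives a reaction energy of 77.9 kcal/mol in electronic energy between the minima at the two ends of the path at M06-2X/def2-TZVP//B3LYP-D3(BJ)/def2-SVP in the gas phase. A check with other functionals is at hand: the same saddle point gives a barrier in electronic energy above the minimum at the reactant end of the path in the gas phase of 97.0 kcal/mol at B3LYP-D3(BJ)/def2-SVP, 91.6 kcal/mol at ωB97M-V/def2-TZVP and 93.4 kcal/mol at M06-2X/def2-TZVP.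

That leaves the three guesses to be held against these results. On the height of the climb, the blind forecast of 72.0 kcal/mol for the barrier in electronic energy above the minimum at the reactant end of the path at M06-2X/def2-TZVP//B3LYP-D3(BJ)/def2-SVP in the gas phase came out 21.4 kcal/mol too low. On where the saddle point lies along the path, the blind forecast that the transition state would be late does not hold: this is a central transition state. On the new bond, the blind forecast of 1.78 Å for C2-N3 at the transition state came out 0.02 Å too short, which counts as a hit.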